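Only one group differs between the two reactions, and it stands on the alkyne. `C[C:7]#[C:8]c1ccoc1` carries a 3-furyl group on C8 where `C[C:7]#[C:8]C(F)F` carries a difluoromethyl group on C8. C7 bears a methyl group in both alkynes. Both alkynes meet the same azide, `CS(=O)(=O)[N:1]=[N+:6]=[N-:4]`, in which N1 holds the methanesulfonyl group and N4 is the terminal nitrogen, with N6 between them.

The 3-furyl member is drawn as `CS(=O)(=O)[N:1]=[N+:6]=[N-:4].C[C:7]#[C:8]c1ccoc1>>CS(=O)(=O)[n:1]1[n:6][n:4][c:8](-c2ccoc2)[c:7]1C`, and the difluoromethyl member as `CS(=O)(=O)[N:1]=[N+:6]=[N-:4].C[C:7]#[C:8]C(F)F>>CS(=O)(=O)[n:1]1[n:6][n:4][c:8](C(F)F)[c:7]1C`. Two bonds form in each, N1-C7 and N4-C8. The varied group sits directly on C8, an atom that takes on one of the new bonds, and one atom away from C7, which takes on the other.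

What does this one change do to the barrier? What does it do to the bonds and charges at the transition state, and where does each path end? The barrier comes before the rest. Here the level is ωB97M-V/def2-TZVP//B3LYP-D3(BJ)/def2-SVP in the gas phase, energies are told in electronic energy and a barrier is measured from the complex of the two partners, save where something else is named. For this pair, from the difluoromethyl member to the 3-furyl member the barrier in electronic energy above the complex of the two partners at ωB97M-V/def2-TZVP//B3LYP-D3(BJ)/def2-SVP in the gas phase goes up by 3.6 kcal/mol, from 23.5 kcal/mol to 27.1 kcal/mol.

Now the transition states, each taken on its own terms. By bond order is meant the Wiberg bond order in the IAO basis, by charge the IAO charge, at B3LYP-D3(BJ)/def2-SVP. How far along the path does each one stand? The transition state is early in both members.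

The varied group stands on C8. The bond to ask about now is N4-C8, read beside N1-C7 in each member. For the two lengths, N4-C8 at the transition state of the difluoromethyl member, 2.11 Å, is shorter than N1-C7, 2.28 Å. In the other member, N4-C8 at the transition state of the 3-furyl member, 2.14 Å, is shorter than N1-C7, 2.28 Å.

What of N1-C7 across the pair, and of the charges on the two outer atoms of the azide chain, N1 and N4? The two members are about the same in the N1-C7 distance, the charge on N1 and the charge on N4, all at the transition state.

That leaves the two alkyne carbons. What charge does each carry at the transition state? At the carbon bearing the varied group, the charge on C8 at the transition state of the difluoromethyl member, -0.12 e, is more negative than that at the transition state of the 3-furyl member, -0.07 e. At its neighbour, the charge on C7 at the transition state of the difluoromethyl member, 0.07 e, is more positive than that at the transition state of the 3-furyl member, 0.03 e.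

Where does the step end, once both new bonds stand in the drawn product? The reaction energy in electronic energy between the minima at the two ends of the path at ωB97M-V/def2-TZVP//B3LYP-D3(BJ)/def2-SVP in the gas phase for the difluoromethyl member, -63.1 kcal/mol, is lower than that for the 3-furyl member, -58.2 kcal/mol.

A second pair of barriers remains to set beside the first. The difluoromethyl member has a barrier for the difluoromethyl member of 19.9 kcal/mol in electronic energy above the complex of the two partners at B3LYP-D3(BJ)/def2-SVP in the gas phase. The 3-furyl member has a barrier for the 3-furyl member of 24.6 kcal/mol in electronic energy above the complex of the two partners at B3LYP-D3(BJ)/def2-SVP in the gas phase.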